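Exam question: how high is the barrier for the loss of carbon dioxide from the four-membered lactone `CN(C)C(=O)[C@H:9]1[CH2:3][O:4][C:1]1=O`, and how far does that number differ from one level of theory to another?

Two bonds have to break, C9-C1 and C3-O4. Two ring bonds have to gain order: C9-C3 rises to a double bond, and O4-C1 rises to a double bond. In `CN(C)C(=O)[C@H:9]1[CH2:3][O:4][C:1]1=O`, C9 is joined to C3 and C1, C3 to O4, and O4 to C1, so the drawn ring has four atoms. C9 carries the dimethylamide group. Once the two bonds are gone, the ring has opened into two molecules: the alkene `[CH2:3]=[CH:9]C(=O)N(C)C`, with the dimethylamide group still on C9, and `O=[C:1]=[O:4]`, which holds C1, O4 and the former carbonyl oxygen. All four changes belong to the same step.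

The saddle point and the minima on both sides were optimised at B3LYP-D3(BJ)/def2-SVP in the gas phase, and in the transition state the amide carbonyl group is s-cis to the forming C9-C3 double bond. Every other level is a single point on those structures. Three questions are open. What does the change from the geometry's own level to each of the others do to the barrier? How high is the barrier at each level? What reaction energy does each level give?

Barriers are counted from the reactant at its lowest located minimum; unless something else is named they are given in electronic energy, in the gas phase, at B3LYP-D3(BJ)/def2-SVP.

The shifts come first, taken one functional after another. The first two levels share one functional and differ in basis set. In electronic energy in the gas phase, the change from B3LYP-D3(BJ)/def2-SVP to B3LYP/6-31G(d)//B3LYP-D3(BJ)/def2-SVP moves the barrier, counted from the reactant at its lowest located minimum, by 0.4 kcal/mol, which counts as about the same (this shift includes the effect of dropping the dispersion correction). For the second of the pair, in electronic energy in the gas phase, the change from B3LYP-D3(BJ)/def2-SVP to B3LYP/def2-SVP//B3LYP-D3(BJ)/def2-SVP moves the barrier, counted from the reactant at its lowest located minimum, by 0.6 kcal/mol, which counts as about the same. The next level brings a different functional and a different basis set. Here, in electronic energy in the gas phase, the change from B3LYP-D3(BJ)/def2-SVP to PBE0-D3(BJ)/def2-TZVP//B3LYP-D3(BJ)/def2-SVP raises the barrier, counted from the reactant at its lowest located minimum, by 2.5 kcal/mol. The remaining two levels each have a functional of their own. In electronic energy in the gas phase, the change from B3LYP-D3(BJ)/def2-SVP to ωB97M-V/def2-TZVP//B3LYP-D3(BJ)/def2-SVP raises the barrier, counted from the reactant at its lowest located minimum, by 3.6 kcal/mol. For the final level, in electronic energy in the gas phase, the change from B3LYP-D3(BJ)/def2-SVP to ωB97X-D/6-311+G(d,p)//B3LYP-D3(BJ)/def2-SVP raises the barrier, counted from the reactant at its lowest located minimum, by 3.5 kcal/mol.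

That leaves the heights themselves, in the same order of levels, with the geometry's own level at the head. With the saddle point and the minima on both sides kept as optimised at B3LYP-D3(BJ)/def2-SVP, the barrier in electronic energy above the reactant at its lowest located minimum in the gas phase comes to 37.5 kcal/mol at B3LYP-D3(BJ)/def2-SVP, 37.8 kcal/mol at B3LYP/6-31G(d), 38.1 kcal/mol at B3LYP/def2-SVP, 40.0 kcal/mol at PBE0-D3(BJ)/def2-TZVP, 41.1 kcal/mol at ωB97M-V/def2-TZVP and 41.0 kcal/mol at ωB97X-D/6-311+G(d,p).

Now the other end of the step: the lactone against the alkene and carbon dioxide as separate molecules. The geometry's own level comes with a reaction energy in electronic energy between the separate, relaxed molecules of the two sides at B3LYP-D3(BJ)/def2-SVP in the gas phase that comes to -8.5 kcal/mol. The first level of the pair gives a reaction energy in electronic energy between the separate, relaxed molecules of the two sides at B3LYP/6-31G(d)//B3LYP-D3(BJ)/def2-SVP in the gas phase that comes to -10.8 kcal/mol. Its partner gives a reaction energy in electronic energy between the separate, relaxed molecules of the two sides at B3LYP/def2-SVP//B3LYP-D3(BJ)/def2-SVP in the gas phase that comes to -12.5 kcal/mol. Next in the order stands a reaction energy in electronic energy between the separate, relaxed molecules of the two sides at PBE0-D3(BJ)/def2-TZVP//B3LYP-D3(BJ)/def2-SVP in the gas phase that comes to -5.6 kcal/mol. Then comes a reaction energy in electronic energy between the separate, relaxed molecules of the two sides at ωB97M-V/def2-TZVP//B3LYP-D3(BJ)/def2-SVP in the gas phase that comes to -8.4 kcal/mol. The series closes with a reaction energy in electronic energy between the separate, relaxed molecules of the two sides at ωB97X-D/6-311+G(d,p)//B3LYP-D3(BJ)/def2-SVP in the gas phase that comes to -9.3 kcal/mol.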